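I look at the step as drawn: `C1CCCC(C1)C[C@H]1c2n(cc(-c3ccccc3)n2)CCN1C(C[NH2+:1][C@:11]([O-:3])(OC(C)(C)C)Oc1ccccc1)=O.c1c[c:7](=[O:10])[nH:6]cc1>>O(C(C)(C)C)[C@@:11]([NH:1]CC(N1[C@@H](CC2CCCCC2)c2n(cc(-c3ccccc3)n2)CC1)=O)(Oc1ccccc1)[OH:3].c1cc[n:6][c:7](c1)[OH:10]`. The forecaster pictured the pyridone as a shuttle with two working ends. As drawn, the step is a proton relay by way of 2-pyridone which converts a zwitterionic tetrahedral adduct into the neutral form.

I read the drawing for myself. C11 carries O3, N1, a phenoxy group and a tert-butoxy group. O3 bears a formal minus charge and N1 a formal plus charge. The pyridone is a six-membered ring. N6 bears H6, and C7 bears O10 as a carbonyl oxygen. N6 and C7 are bonded to each other. Two bonds form, O3-H6 and H1-O10. Two break, N1-H1 and N6-H6. In the product O3 bears the former H6 and N1 carries no charge. In the other product O10 bears the former H1, N6 carries no hydrogen, and O10-C7 drops to a single bond. I commit to that reading.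

Now the forecaster's reasoning. The forecaster reasoned that this separation of charge should be very high in energy in the gas phase. It judged the alkoxide at O3 to be the most basic site. It thought the hydrogen on N6 rather acidic. It reasoned that O3 should therefore pull H6 readily. It expected H6 to lie closer to O3 than to N6 at the saddle point. That would leave N6-H6 stretched. The forecaster pictured H1 as only beginning to leave N1. It expected H1 to move toward O10 as the ring took on pyridonate character. That would leave N1-H1 stretched to a lesser degree. The forecaster concluded that the barrier should amount to the cost of reorganising the ring of weak contacts between the partners.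

I need energies now. Barriers start from the reactant-side minimum, as gas-phase electronic energy; at the start of the path the molecules form one complex. The energies and geometries are those of the neural network potential OrbMol v2.

How high is the step? The calculation finds a barrier that comes to 5.5 kcal/mol. The blind forecast of 2.5 kcal/mol for the barrier lies 3.0 kcal/mol under the calculated value. For the two sides of the step I note a reaction energy that comes to -1.7 kcal/mol from the first minimum to the last, the products staying together as one complex. The start is one located arrangement of the partners, in one conformer, which need not be the lowest.

Now the bonds, one at a time. I begin with the bond from N6 to its hydrogen. The computed structures have N6-H6 of length 1.05 Å in the path's first minimum and an N6-H6 distance of 1.36 Å at the saddle. The guess of 1.42 Å for N6-H6 is 0.06 Å longer than the calculated value.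

I stay with H6 and look at its new partner. The geometry shows O3-H6 of length 1.15 Å in the transition structure and an O3-H6 distance of 0.99 Å at the path's end. I want bond orders as well. Bond orders are Wiberg's, taken from GFN2-xTB. For H6 the saddle point has an N6-H6 bond order of 0.35 at the transition state and an O3-H6 bond order of 0.51.

The other proton comes next, on its oxygen side. Here I find H1-O10 measuring 1.40 Å in the transition state and an H1-O10 distance of 1.00 Å at the product end. The matching figure is an H1-O10 bond order of 0.26 at the saddle point.

Two carbon-oxygen bonds remain to be read. The saddle point gives a C11-O3 bond order of 1.11 and an O10-C7 bond order of 1.37.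

One bond is left, the one from N1 to H1. Its figure from the same scheme is an N1-H1 bond order of 0.62. Its lengths are an N1-H1 distance of 1.04 Å at the path's start and an N1-H1 distance of 1.14 Å in the transition state. The forecast of 1.20 Å for N1-H1 is 0.06 Å longer than the calculated value. The potential was fitted to ωB97M-V with def2-TZVPD. A fit to DFT on similar steps lowered the energy of the saddle point by three tenths of a kcal/mol. Electronic energies contain no zero-point energy, and a hydrogen moves in this step.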